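Question: in the step `C#[CH:5].C=[C:2](C)[C:4](C)=O>>C#[C:5][C:4](C)=O.C=[CH:2]C`, which bonds change between which atoms, how far and which way is its barrier corrected, and what margin belongs on a further step of its class?

The ring in which the bonds change holds four atoms at the saddle point: C2, C4, C5 and H5. The steps classed with this one are steps that start from two molecules, taken from a public data set and computed anew; they share one pattern of bonds with it: a carbon-carbon bond forms, a carbon-hydrogen bond forms, a carbon-carbon bond breaks and a carbon-hydrogen bond breaks. The sorting looks at the changing bonds and at which of them share an atom, at nothing beyond in the molecules; the members hold up to 10 non-hydrogen atoms.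

The first molecule is ethyne, `C#[CH:5]`: two carbons joined by a triple bond, each bearing one hydrogen, with C5 as the reacting carbon and H5 as its hydrogen. The second molecule, `C=[C:2](C)[C:4](C)=O`, is a ketone with a carbon-carbon double bond next to its carbonyl group. Its carbonyl carbon C4 bears the oxygen, a methyl group and C2. C2 bears a methyl group, a methylene end joined to it by the double bond, and C4.

C5-H5 breaks and C2-H5 forms, which hands H5 from C5 to C2. C4-C2 breaks and C4-C5 forms, which hands C4 from C2 to C5. The new bond C4-C5 makes `C#[C:5][C:4](C)=O`, a ketone whose carbonyl carbon now stands on the alkyne carbon C5. The new bond C2-H5 makes `C=[CH:2]C`, propene, in which C2 now bears a hydrogen.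

The two barriers are taken from the separated molecules; one level serves throughout, B3LYP-D3(BJ)/def2-SVP, for geometries and harmonic frequencies too; free energies are for ideal gases at 1 atm each, 298.15 K; in this class two molecules meet at the saddle point. To the electronic barrier are added the changes in zero-point energy and thermal enthalpy and the entropy term, which is minus the temperature times the change in entropy. This step's barrier goes from 78.6 kcal/mol in electronic energy to 85.1 kcal/mol in free energy: by +6.5 kcal/mol. +9.4 kcal/mol is the entropy term by itself: where two molecules moved and turned freely, one unit does so at the saddle point, and the rest has become vibration. Four in five of 85 counted steps of the class show a correction from +8.4 kcal/mol to +11.1 kcal/mol, median +9.8 kcal/mol; this step's correction lies under that range. A margin of 1.4 kcal/mol around the electronic barrier plus 9.8 kcal/mol took in at least four in five of these steps: keep it for a further step. For this step the sum is 88.4 kcal/mol, the computed barrier 85.1 kcal/mol: a gap of 3.3 kcal/mol, outside the margin.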